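The forecaster thought at once of a shift of a carbon group from one atom to its neighbour. I keep that thought and read the structures myself.

The reactant is `[H]/N=C(\N)CN=O`. With labels it is `[H]/N=[C:8](\N)[CH2:7][N:9]=[O:4]`. C8 is the amidine carbon. It is bonded to the methylene carbon C7. C7 is bonded to N9, and N9 is double-bonded to O4. The product is `[H]/N=[C:8](\N)[N+:9]([O-:4])=[CH2:7]`. There C8 is bonded to N9. So C8-N9 forms. And C7-C8 breaks. C7, C8 and N9 make a ring of three atoms at the transition state. One molecule on each side. That is the whole frame.

Now the forecaster's reasoning. The forecaster reasoned that the nitrogen lone pairs on the amidine carbon could support it while it bridges. It expected this to make the shift easier than that of a plain alkyl group. The forecaster argued that a carbon-carbon single bond still has to be given up in a three-centre arrangement, so the barrier should stay high. For the geometry, the forecaster pictured a bridge that looks symmetric. It expected the two changing bonds to be stretched to like lengths. The forecaster thought the product would be somewhat more stable than the reactant, but that this would not shift the saddle point enough to change its call. The forecaster concluded that the transition state would be central.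

Next, what the calculation gives. I begin with geometry. The saddle point shows C8-N9 at 1.80 Å and C7-C8 at 1.99 Å at the transition state. For how much bond is left I need a definition: the bond orders are of Wiberg's kind, in the IAO basis and the charges are IAO charges, at B3LYP-D3(BJ)/def2-SVP on the data set's geometries. The calculation gives a C8-N9 bond order of 0.43 at the transition state and a C7-C8 bond order of 0.39. On how far each has come: C8-N9 stands at 49% of its change in bond order, and C7-C8 stands at 59% of its change in bond order. Over the pair, the two forming and breaking bonds have made 54% of their change in bond order on average. The two bonds beside the bridge also have values: the calculation gives an N9-O4 bond order of 1.50 and a C7-N9 bond order of 1.30. For the charges the calculation gives 0.33 e on C8 and -0.18 e on C7.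

Now I need energies. The convention comes with them: energies are given in electronic energy at B3LYP-D3/TZVP in the gas phase, unless something else is named, and a barrier is counted from the reactant as the data set optimised it on its own. The energies are the RGD1 data set's own, at B3LYP-D3/TZVP; the set assigned the saddle point to this reaction with a trained classifier and reports no path followed from it at a DFT level; bond orders and charges are ours, at B3LYP-D3(BJ)/def2-SVP on the data set's geometries. How high is the climb? The calculation gives a 49.9 kcal/mol barrier in electronic energy at B3LYP-D3/TZVP in the gas phase (above the reactant as the data set optimised it on its own). Where does the product stand? The calculation gives a reaction energy of -7.2 kcal/mol in electronic energy at B3LYP-D3/TZVP in the gas phase (between the molecules of the two sides, each as the data set optimised it on its own). And the way back? The calculation gives a reverse barrier of 57.1 kcal/mol in electronic energy at B3LYP-D3/TZVP in the gas phase (above the product as the data set optimised it on its own).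

Now I go guess by guess. On the forming bond: the blind forecast of 1.90 Å for C8-N9 at the transition state came out 0.10 Å too long, which counts as a hit. On the breaking bond: the forecast of 1.97 Å for C7-C8 came out 0.02 Å too short, which counts as a hit. On the look of the saddle point: the blind forecast that the transition state would be central holds: the saddle point is central. On the height: the blind forecast of 42.0 kcal/mol for the barrier in electronic energy at B3LYP-D3/TZVP in the gas phase (above the reactant as the data set optimised it on its own) came out 7.9 kcal/mol too low.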